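The step is drawn as `COC(OC)[C:7]1=[CH:3][CH2:6][S:9](=O)(=O)[CH2:10][CH:4]=[CH:1]1>>COC(OC)/[C:7]([CH:3]=[CH2:6])=[CH:1]/[CH:4]=[CH2:10].O=[S:9]=O`. The reactant is a seven-membered ring. S9 carries two oxygens and is bonded to two methylene carbons, C6 and C10. C6 is attached to C3 and C10 to C4, and C3-C7 and C1-C4 are the two ring double bonds. C7 joins these two double bonds through C1 and carries the side chain, a carbon with two methoxy groups, while C3, C1 and C4 each carry one hydrogen. On the product side sulfur has left the carbon chain with both its oxygens, so C6-S9 and C10-S9 break. C6-C3, C7-C1 and C4-C10 each rise to a double bond, and C3-C7 and C1-C4 each drop to a single bond. As drawn, from left to right, this step is a cheletropic loss of sulfur dioxide from a 2,7-dihydrothiepine 1,1-dioxide to a hexa-1,3,5-triene whose middle double bond is cis along the chain.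

How high is the barrier of this step? What does that height become when the kind of energy changes, and what when the method changes on the same geometries? Unless something else is named, an energy here is an electronic energy at ωB97M-V/def2-TZVP on geometries from B3LYP-D3(BJ)/def2-SVP in the gas phase, and a barrier is counted from the reactant at its lowest located minimum. For the bare electronic energy, the calculation arrives at a 37.1 kcal/mol barrier in electronic energy above the reactant at its lowest located minimum at ωB97M-V/def2-TZVP//B3LYP-D3(BJ)/def2-SVP in the gas phase.

The zero-point correction comes next, and the step then has a 34.3 kcal/mol barrier in electronic energy with zero-point energy above the reactant at its lowest located minimum at ωB97M-V/def2-TZVP//B3LYP-D3(BJ)/def2-SVP in the gas phase. Counted as enthalpy, the same saddle point stands at a 35.0 kcal/mol barrier in enthalpy above the reactant at its lowest located minimum at ωB97M-V/def2-TZVP//B3LYP-D3(BJ)/def2-SVP in the gas phase. Free energy brings a 32.9 kcal/mol barrier in free energy (harmonic, 1 atm) above the reactant at its lowest located minimum at ωB97M-V/def2-TZVP//B3LYP-D3(BJ)/def2-SVP in the gas phase. A separate treatment of the low modes leads to a 33.2 kcal/mol barrier in free energy (low modes after Grimme, 1 atm) above the reactant at its lowest located minimum at ωB97M-V/def2-TZVP//B3LYP-D3(BJ)/def2-SVP in the gas phase. The standard state of a free energy for a dissolved species is the reference concentration or pressure to which that free energy is referred. With the molar reference, the harmonic treatment yields a 32.9 kcal/mol barrier in free energy (harmonic, 1 M) above the reactant at its lowest located minimum at ωB97M-V/def2-TZVP//B3LYP-D3(BJ)/def2-SVP in the gas phase. The low-mode treatment with that reference yields a 33.2 kcal/mol barrier in free energy (low modes after Grimme, 1 M) above the reactant at its lowest located minimum at ωB97M-V/def2-TZVP//B3LYP-D3(BJ)/def2-SVP in the gas phase. The corresponding comparison also exists on the level of the geometries themselves: going from electronic energy to free energy (harmonic, 1 atm) at B3LYP-D3(BJ)/def2-SVP in the gas phase lowers the barrier, counted from the reactant at its lowest located minimum, by 4.2 kcal/mol.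

The next question concerns the method alone, with the kind of energy held at the electronic one. On the geometries optimised at B3LYP-D3(BJ)/def2-SVP, the saddle point's and those of the minima on both sides, the barrier in electronic energy above the reactant at its lowest located minimum in the gas phase comes to 20.3 kcal/mol at B3LYP-D3(BJ)/def2-SVP, 24.9 kcal/mol at B3LYP-D3(BJ)/def2-TZVP, 30.4 kcal/mol at M06-2X/6-311+G(d,p), 28.7 kcal/mol at PBE0-D3(BJ)/def2-SVP and 37.1 kcal/mol at ωB97M-V/def2-TZVP. Staying with the same functional, in electronic energy in the gas phase, the change from B3LYP-D3(BJ)/def2-SVP to B3LYP-D3(BJ)/def2-TZVP//B3LYP-D3(BJ)/def2-SVP raises the barrier, counted from the reactant at its lowest located minimum, by 4.6 kcal/mol. Changing the functional with the basis set kept, in electronic energy in the gas phase, the change from B3LYP-D3(BJ)/def2-SVP to PBE0-D3(BJ)/def2-SVP//B3LYP-D3(BJ)/def2-SVP raises the barrier, counted from the reactant at its lowest located minimum, by 8.4 kcal/mol. Changing functional and basis set at once, in electronic energy in the gas phase, the change from B3LYP-D3(BJ)/def2-SVP to M06-2X/6-311+G(d,p)//B3LYP-D3(BJ)/def2-SVP raises the barrier, counted from the reactant at its lowest located minimum, by 10.1 kcal/mol.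

Where does the step lead? The path shows a 12.4 kcal/mol reaction energy in electronic energy between the minima at the two ends of the path at B3LYP-D3(BJ)/def2-SVP in the gas phase. The step has a 22.6 kcal/mol reaction energy in electronic energy between the minima at the two ends of the path at ωB97M-V/def2-TZVP//B3LYP-D3(BJ)/def2-SVP in the gas phase.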